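Question: for the ring contraction `C[c:3]1[nH][c:8](=O)[nH:6][c:9]1N>>[H]/[N:6]=[C:9](\N)[C:3]1(C)N[C:8]1=O`, what would a reader of the bare structures forecast for the barrier, for the lengths of the two reacting bonds and for the place of the saddle point, and what does the calculation give?

The forecaster thought at once of a shift of the carbonyl carbon across the five-membered ring. The drawn structures show what has to happen. In `C[c:3]1[nH][c:8](=O)[nH:6][c:9]1N` the carbonyl carbon C8 is bonded to both ring nitrogens. N6-C8 breaks and C8-C3 forms, C3 being the ring carbon that carries the methyl group. What remains in `[H]/[N:6]=[C:9](\N)[C:3]1(C)N[C:8]1=O` is a three-membered ring of C3, the other ring nitrogen and C8, with C9 and its two nitrogens standing outside that ring. The reacting atoms C3, C8, N6 and C9 make up a ring of four atoms at the saddle point.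

The forecaster reasoned that the product gives up the delocalisation of the five-membered ring. It reasoned that C3 becomes a quaternary centre, and that the carbonyl group of a three-membered amide could not conjugate properly with its nitrogen. The exocyclic amidine was expected to return some stabilisation, though too little to make up for these costs. The forecaster concluded that the step would cost a great deal of energy, and that the transition state should therefore be late. In the forecaster's view no lone pair could soften the migration, so the barrier was expected to be very high. The new carbon-carbon contact was expected to be already rather short at the saddle point, and the breaking bond was expected to be substantially stretched.

Now the calculation, beginning with geometry. The breaking bond starts from an N6-C8 distance of 1.39 Å at the reactant end of the path, and the new bond ends at a C8-C3 distance of 1.49 Å at the product end of the path. Between these two ends the saddle point shows 1.87 Å for C8-C3 and 2.03 Å for N6-C8 at the transition state. It carries a single imaginary frequency of 576i cm-1. How the stretching is shared out in that mode is also given: of the stretching of the two forming and breaking bonds in the imaginary mode, N6-C8 makes up 58%.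

How far has each bond come? A word on the measures is needed: the bond orders are of Wiberg's kind, in the IAO basis and the charges are IAO charges, at B3LYP-D3(BJ)/def2-SVP. The calculation gives a C8-C3 bond order of 0.38 at the transition state and an N6-C8 bond order of 0.33. Put as progress, C8-C3 has made 41% of its change in bond order, whereas N6-C8 has made 71% of its change in bond order. For the pair as a whole, the two forming and breaking bonds have made 56% of their change in bond order on average. On the sequence, along the path N6-C8 changes before C8-C3, and the path has a single stage. The departing nitrogen changes in charge as well: the calculation puts -0.32 e on N6 at the reactant end of the path and -0.56 e on N6 at the transition state.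

The energies remain. As a convention, barriers are counted from the minimum at the reactant end of the path; unless something else is named they are given in electronic energy, in the gas phase, at ωB97M-V/def2-TZVP//B3LYP-D3(BJ)/def2-SVP. The calculation gives a 74.2 kcal/mol barrier in electronic energy above the minimum at the reactant end of the path at ωB97M-V/def2-TZVP//B3LYP-D3(BJ)/def2-SVP in the gas phase. For the step from end to end it gives a reaction energy of 41.5 kcal/mol in electronic energy between the minima at the two ends of the path at ωB97M-V/def2-TZVP//B3LYP-D3(BJ)/def2-SVP in the gas phase.

The verdicts can now be taken item by item. On the new bond, the blind forecast of 1.90 Å for C8-C3 at the transition state came out 0.03 Å too long, which counts as a hit. On the breaking bond, the forecast of 1.95 Å for N6-C8 came out 0.08 Å too short, which counts as a hit. On the place of the saddle point, the blind forecast that the transition state would be late does not hold: the saddle point is central. On the height of the climb, the blind forecast of 70.0 kcal/mol for the barrier in electronic energy above the minimum at the reactant end of the path at ωB97M-V/def2-TZVP//B3LYP-D3(BJ)/def2-SVP in the gas phase came out 4.2 kcal/mol too low.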